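`C[NH:3][NH:6][CH2:9][NH2:7]`

Two bonds have to be made and broken around one hydrogen: N3-H3 breaks and N7-H3 forms. A further bond, C9-N7, breaks, and with it the amino group on C9 leaves the chain.

What does the step start from? The reactant is `C[NH:3][NH:6][CH2:9][NH2:7]`. A methyl group stands on N3, N3 carries H3 and is joined to N6, N6 is joined to the methylene carbon C9, and C9 carries the amino nitrogen N7.

What does it end in? Two molecules: `C/[N:3]=[NH+:6]/[CH2-:9]`, drawn with a positive formal charge on N6 and a negative one on C9, and ammonia, `[NH3:7]`, which holds N7 and the hydrogen H3. In the drawing, N6-N3 rises to a double bond.

Which atoms take part at the saddle point? H3 travels from N3 to N7, and N7 is tied to N3 through C9 and N6. At the saddle point the reacting atoms N3, H3, N7, C9 and N6 form a ring of five atoms.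

At which level were the structures found? The saddle point and the minima on both sides of it were optimised at B3LYP-D3(BJ)/def2-SVP in the gas phase. Every other level named below is a single point on those same structures.

What is open now? How high is the climb to this saddle point, and how does the number move when the level changes? The convention for the energies comes ahead of the numbers: unless something else is named, an energy here is an electronic energy at B3LYP-D3(BJ)/def2-SVP in the gas phase, and a barrier is counted from the minimum at the reactant end of the path.

How high is the barrier at each level? The calculation gives the whole series at once: with the saddle point and the minima on both sides kept as optimised at B3LYP-D3(BJ)/def2-SVP, the barrier in electronic energy above the minimum at the reactant end of the path in the gas phase comes to 51.5 kcal/mol at B3LYP-D3(BJ)/def2-SVP, 52.0 kcal/mol at B3LYP/def2-SVP, 57.0 kcal/mol at M06-2X/def2-TZVP and 56.7 kcal/mol at ωB97M-V/def2-TZVP.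

What lies at the other end of the path? At the geometry's own level the calculation gives a reaction energy in electronic energy between the minima at the two ends of the path at B3LYP-D3(BJ)/def2-SVP in the gas phase that comes to 22.8 kcal/mol. The same method taken with its dispersion term removed gives a reaction energy in electronic energy between the minima at the two ends of the path at B3LYP/def2-SVP//B3LYP-D3(BJ)/def2-SVP in the gas phase that comes to 22.0 kcal/mol. The third level gives a reaction energy in electronic energy between the minima at the two ends of the path at M06-2X/def2-TZVP//B3LYP-D3(BJ)/def2-SVP in the gas phase that comes to 28.3 kcal/mol. The fourth gives a reaction energy in electronic energy between the minima at the two ends of the path at ωB97M-V/def2-TZVP//B3LYP-D3(BJ)/def2-SVP in the gas phase that comes to 28.3 kcal/mol.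

How does each level shift the barrier against the geometry's own? Taking the levels in the same order, set against B3LYP-D3(BJ)/def2-SVP, B3LYP/def2-SVP//B3LYP-D3(BJ)/def2-SVP moves the barrier, counted from the minimum at the reactant end of the path, by 0.5 kcal/mol, which counts as about the same, both in electronic energy in the gas phase. For the next level, set against B3LYP-D3(BJ)/def2-SVP, M06-2X/def2-TZVP//B3LYP-D3(BJ)/def2-SVP raises the barrier, counted from the minimum at the reactant end of the path, by 5.4 kcal/mol, both in electronic energy in the gas phase. For the remaining one, set against B3LYP-D3(BJ)/def2-SVP, ωB97M-V/def2-TZVP//B3LYP-D3(BJ)/def2-SVP raises the barrier, counted from the minimum at the reactant end of the path, by 5.2 kcal/mol, both in electronic energy in the gas phase.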